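The ring in which the bonds change has five atoms, and I take them from the drawn reaction: `O=C1CC[N+:4](=[CH2:1])[N-:9]1.C[N:8]=[CH2:7]>>C[N:8]1[N:9]2C(=O)CC[N:4]2[CH2:1][CH2:7]1`. The step drawn here, read from left to right, is a 1,3-dipolar cycloaddition of an azomethine imine to an imine. This way round is computed here as a rival to the other one; whether partners of these two kinds take it in an experiment is not said here. Who is who? Partner A is `[CH2:1]=[N+:4]1CCC(=O)[N-:9]1`, which bears C1, N4 and N9, and partner B is `[CH2:7]=[N:8]C`, which bears C7 and N8.

I walk round the ring: C1, N4, N9, N8, C7. C1 is a methylene end, doubly bonded to N4. N4 carries the formal plus charge. N9 carries the formal minus charge and is bonded to the carbonyl carbon. In partner B, C7 is a methylene end doubly bonded to N8, and N8 bears a methyl group.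

Now the bookkeeping. Two bonds form: C1-C7 and N9-N8. C1-N4 drops to a single bond. C7-N8 drops to a single bond. I have three questions. How many stages does the path take? How far has each new bond come at the saddle point? Which partner gives up electrons?

I start with the stages. Along the path the bonds change in one stage. At the saddle point the optimised structure has a single imaginary frequency of 497i cm-1, and I measure 1.96 Å for C1-C7 and 2.27 Å for N9-N8 at the transition state. For the finished ring I note C1-C7 measuring 1.55 Å at the product end of the path and N9-N8 measuring 1.39 Å.

Lengths alone leave the progress of each bond open, so I turn to bond orders. The charges are IAO charges and the bond orders are of Wiberg's kind, in the IAO basis, at B3LYP-D3(BJ)/def2-SVP. I read C1-C7 with a bond order of 0.52 at the transition state and N9-N8 with a bond order of 0.28. C1-C7 has made 53% of its change in bond order, and N9-N8 has made 27% of its change in bond order. At the transition state, N9-N8 is less advanced than C1-C7. On average the two forming bonds stand at 40% of their change in bond order at the transition state, and the saddle point is central.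

What remains of the bonds around the ring? I find C1-N4 with a bond order of 1.27 at the transition state, C7-N8 with a bond order of 1.48 and N4-N9 with a bond order of 1.26.

Now the electrons. Partner A has given up 0.10 e of charge at the transition state, and partner B has taken up 0.10 e of charge at the transition state.

How high is the pass? Barriers are counted from the complex of the two partners; unless something else is named they are given in free energy (harmonic, 1 atm), in the gas phase, at ωB97M-V/def2-TZVP//B3LYP-D3(BJ)/def2-SVP. The calculation gives a barrier of 26.1 kcal/mol in free energy (harmonic, 1 atm) above the complex of the two partners at ωB97M-V/def2-TZVP//B3LYP-D3(BJ)/def2-SVP in the gas phase.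

What does it cost to bend each partner into shape? The electronic distortion energy of partner A at B3LYP-D3(BJ)/def2-SVP in the gas phase, 18.8 kcal/mol, is larger than that of partner B, 12.0 kcal/mol. I write out the balance: the 18.8 kcal/mol of electronic energy to distort partner A, the 12.0 kcal/mol of electronic energy to distort partner B and the electronic interaction energy of -21.2 kcal/mol between them add up to the barrier of 9.6 kcal/mol in electronic energy above the separated molecules at B3LYP-D3(BJ)/def2-SVP in the gas phase.

Where does the step end? The computed path closes with a reaction energy of -4.7 kcal/mol in free energy (harmonic, 1 atm) between the minima at the two ends of the path at ωB97M-V/def2-TZVP//B3LYP-D3(BJ)/def2-SVP in the gas phase.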